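Start with the reaction as drawn: `[BH3-:5][NH3+:6].C1COC([C:8](C2CC2)=[O:4])O1>>[BH2:5][NH2:6].C1COC([C@@H:8](C2CC2)[OH:4])O1`. What sits at the reacting atoms? On one side you have the ketone `[O:4]=[C:8](C1CC1)C1OCCO1`. Its carbonyl group joins C8 to O4 by a double bond, and O4 has no other neighbour. C8 carries two further groups: a cyclopropyl group and a dioxolane ring, attached through the ring carbon that stands between the two ring oxygens. Count those rings for yourself: the cyclopropyl group is a ring of three carbons, and the dioxolane ring has five members, three carbons and two oxygens.

On the other side you have `[BH3-:5][NH3+:6]`. B5 and N6 are bonded to each other, and each bears three hydrogens. The formal charges are drawn as minus on B5 and plus on N6. Of those hydrogens, two will move: call them H5 on B5 and H6 on N6.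

The step drawn here, read from left to right, is a transfer of two hydrogens from an amine borane to a carbonyl group.

Which bonds have to change? Follow H5 through the drawing: B5-H5 breaks and H5-C8 forms. Now follow H6: H6-N6 breaks and H6-O4 forms. You can count two bonds that form and two that break, all in the same step. C8-O4 drops to a single bond.

What do you hold at the end? One product is the alcohol `[OH:4][C@H:8](C1CC1)C1OCCO1`. Its C8 now bears four different groups: the former H5, the hydroxyl group made of O4 and the former H6, the cyclopropyl group and the dioxolane ring, and the drawing assigns this centre a definite configuration. Both rings stand unchanged in the drawn product. The other product is `[BH2:5][NH2:6]`, in which B5 and N6 bear two hydrogens each and carry no formal charges. B5-N6 is drawn as a single bond on both sides of the reaction.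

Energies are electronic, at B3LYP-D3(BJ)/def2-SVP in the gas phase, counted from the complex of the two partners; how far a bond has come means the share made of its change in Wiberg bond order between the path's two ends. This step's barrier is 12.1 kcal/mol and its reaction energy -15.5 kcal/mol. The saddle point in numbers: H6-O4 1.36 Å (bond order 0.30), H5-C8 1.38 Å (bond order 0.42), H6-N6 1.15 Å (bond order 0.59) and B5-H5 1.37 Å (bond order 0.51). The 235 steps of its class, computed alike, have a median of 38% for how far the four forming and breaking bonds have come at the saddle point, and eight of ten lie between 34% and 40%; here it is 41% on the mean: this step lies at the upper edge of that span, within a point of its end. Up to a reaction energy of -17.5 kcal/mol, their median, these steps make up the more downhill half, with saddle points at a median of 36%; the other half at 39%: in this class the bonds have come less far at the saddle points of the more downhill steps; this step is of the less downhill half. Three classes, computed alike and ordered by their median reaction energies, each with that median and, behind it, the median of how far the bonds have come at its saddle points: 258 steps of the kind a 1,3-dipolar cycloaddition of a nitrone to an alkyne: -43.2 kcal/mol, 31%; this step's own class, 235 steps: -17.5 kcal/mol, 38%; 35 steps of the kind a 1,5-shift of an acyl group from oxygen to nitrogen: -6.4 kcal/mol, 37%. In this step's class the bonds have come within 4 points of the class's median in eight of ten or more of the steps: so much to allow for on a next step of the class; less far the more downhill that next step is.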